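Two bonds at boron have to change in `CO[B:7](OC)[CH2:8][C:3](C(F)(F)F)=[O:5]>>CO[B:7](OC)[O:5][C:3](C(F)(F)F)=[CH2:8]`: B7-O5 forms and B7-C8 breaks. The reactant, `CO[B:7]([CH2:8][C:3](=[O:5])C(F)(F)F)OC`, carries boron on carbon; the product, `[CH2:8]=[C:3]([O:5][B:7](OC)OC)C(F)(F)F`, carries the same boron on oxygen. As drawn, from left to right, this step is a 1,3-shift of boron from carbon to oxygen in an alpha-boryl ketone. Four atoms take part: B7, C8, C3 and O5. In the reactant they form a chain, with B7 joined to C8, C8 joined to C3, and C3 joined to O5. B7 and O5 stand at the two ends of this chain, and no bond links them as drawn. B7 bears two methoxy groups. C8 is a methylene carbon with two hydrogens, and it stands between boron and the carbonyl carbon C3. C3 bears O5 through a double bond, and its remaining substituent is a trifluoromethyl group. O5 has no other partner in the reactant. The new bond joins the two ends of the chain, and the bond from boron to the methylene carbon is lost. C3-O5 drops to a single bond. C8-C3 rises to a double bond. The carbon skeleton stays whole, as C8 and C3 are bonded on both sides of the arrow, and so are C3 and O5. Of the four bonds that change, one is new, one is lost, and two differ in order alone. In the product the chain runs from B7 through O5 and C3 to C8. B7 keeps both methoxy groups and now bears three oxygen atoms and no carbon. O5 is bonded to two atoms, B7 and C3. C3 keeps the trifluoromethyl group, which stays on the same carbon on both sides of the arrow. C8 has become a terminal methylene end with its two hydrogens, doubly bonded to C3 and free of boron. Counted from the minimum at the reactant end of the path, the energies are electronic, at B3LYP-D3(BJ)/def2-SVP in the gas phase; how far a bond has come is measured by the share made of its change in Wiberg bond order from end to end of the path. This step's barrier is 31.3 kcal/mol and its reaction energy -12.9 kcal/mol. The saddle point in numbers: B7-O5 1.68 Å (bond order 0.54) and B7-C8 1.87 Å (bond order 0.52). 49%: so far, on the mean, the two forming and breaking bonds have come at the saddle point; over 32 steps of the class, computed alike, the median is 52%, and the middle eight tenths run from 50% to 54%: this step lies at the lower edge of that span, within a point of its end. These steps split at their median reaction energy, -14.0 kcal/mol: the more downhill half has its saddle points at a median of 51%, the other half at 52%: within a point of each other: in this class the two halves do not part; this step is of the less downhill half. Beside two other classes computed alike, from the most downhill on, each with its median reaction energy and the median of how far the bonds have come at its saddle points: 298 steps of the kind a 1,3-dipolar cycloaddition of an azimine to an alkyne: -50.3 kcal/mol, 30%; this step's own class, 32 steps: -14.0 kcal/mol, 52%; 482 steps of the kind a retro-hetero-Diels-Alder loss of carbon dioxide from a 3,6-dihydro-2-pyranone to a diene: -0.4 kcal/mol, 53%. A next step of this step's class has 2 points to allow for around the class's median: eight of ten or more of its steps keep within that.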